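`CCOC(=O)c1sc(N2CCCC2)n[c:1]1[Br:5].[Cu:3]<-1(<-[NH](C)CC[NH:6]1C)[N:4]1CCCC1=[O:2]`

Begin with what stays the same on both sides of the step: the thiazole ring keeps its ethyl ester and its pyrrolidine ring, and Cu3 keeps the diamine chelate and the lactam nitrogen N4. Here is the step, a bromothiazole ester meeting a copper amidate complex: `CCOC(=O)c1sc(N2CCCC2)n[c:1]1[Br:5].[Cu:3]<-1(<-[NH](C)CC[NH:6]1C)[N:4]1CCCC1=[O:2]>>[Cu:3]<-1([c:1]2c(C(=O)OCC)sc(N3CCCC3)n2)([Br:5])([N:4]2C(=[O:2])CCC2)<-[NH:6](CC[NH]1C)C`. What happens here is an oxidative addition of an aryl halide to a neutral copper complex. What changes in the drawing? As drawn, Cu3-C1 and Cu3-Br5 form while C1-Br5 breaks. You will find C1 in the thiazole, bonded to the ring nitrogen, to the carbon bearing the ester, and to Br5. Both energies and geometries were obtained with the neural network potential OrbMol v2. What sits on the metal? The ligands on Cu3 at the start include dimethylethylenediamine and a deprotonated pyrrolidinone. Note two labels there: N6 is the diamine nitrogen that carries H6, and O2 is the carbonyl oxygen of the lactam ring. The aryl halide is not yet bound to Cu3 at the start, and its approach is part of the climb. The two drawn molecules form a single complex at the start. The complex was computed as a singlet at all three points.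

The forecaster was given the structures, the type of step, the method and a remark on the start, but no number. The forecaster judged that the amidate at N4 pushed electron density into Cu3 while the metal's d shell stayed tightly held, which made insertion look difficult. It reasoned that the diamine was a neutral, modest donor whose amine hydrogens, H6 among them, could hydrogen-bond to the departing Br5 or to O2 and offer some relief at the transition state. It judged that the ring nitrogen and the ester made C1 electron-poor and strengthened the eventual Cu3-C1 bond, while the pyrrolidinyl donor partly cancelled this. It expected the neighbouring ester to add slight crowding, though its carbonyl could also offer weak contact with the metal. It reasoned that contact between the arene and the complex stabilised the starting minimum and that the gas phase left charge separation at the transition state unscreened, both of which raised the barrier. It judged the product crowded and strained, with new bonds to C1 and Br5 that did not fully repay the lost C1-Br5 bond, and it placed that product uphill. It expected a late, three-centred saddle point, with Cu3-C1 already near its final length.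

Now turn to the calculation. OrbMol v2 aims to copy ωB97M-V/def2-TZVPD; a small network taught at that level on like steps corrected the electronic energies. The electronic energies hold no zero-point energy. Energies are gas-phase electronic energy, counted from the starting form. On that scale you climb an 11.1 kcal/mol barrier. One conformer and arrangement of the partners was followed, and a lower one may exist. How did the forecast fare? The forecast of 29.0 kcal/mol for the barrier came out 17.9 kcal/mol too high. And where does the step finish? Counted from the start, the final form is 2.6 kcal/mol higher. The guess for the end minus the start, 11.0 kcal/mol, came out 8.4 kcal/mol too high. The final form then faces a return barrier of 8.5 kcal/mol.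

What does the saddle point look like? At the transition state C1-Br5 reads 2.12 Å; it is 1.88 Å before the step and 2.81 Å after the step. For C1-Br5 at the saddle the forecast stood at 2.28 Å, 0.16 Å too long. Turn to the metal and its new partners. Cu3-C1 is 2.05 Å in the transition structure and 1.88 Å after the step. For Cu3-C1 in the transition structure the guess came to 1.99 Å, 0.06 Å too short. Cu3-Br5 is 2.39 Å at the transition state and 2.31 Å after the step. The angle C1-Cu3-Br5 is 56° at the saddle point and 84° after the step. What happens on the lactam side? Cu3-N4 moves from 1.97 Å in the transition state to 1.92 Å after the step, and the angle N4-Cu3-C1 runs from 97° at the saddle point to 86° after the step. And the diamine hydrogen? The contact H6···O2 is 1.9 Å before the step, 1.8 Å at the saddle and 1.8 Å after the step. Keep one limit in view as you leave this step. The earlier and later steps of the cycle were not calculated.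

At the end of this step one nitrogen of the chelating ligand is held only loosely by copper.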